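Reading `O=[c:5]1[o:6][c:3](-c2cccc(C(F)(F)F)c2)[n:2][s:9]1>>O=[C:5]=[O:6].FC(F)(F)c1cccc([C:3]#[N+:2][S-:9])c1` from the left, C3 carries a phenyl ring, and that ring has a trifluoromethyl group meta to its point of attachment. C5 is a carbonyl carbon: it bears an oxygen outside the ring, with O6 on one side and S9 on the other. N2 and S9 bear no group at all. These atoms make up one five-membered ring, with C3 joined to N2, N2 to S9, S9 to C5, C5 to O6, and O6 back to C3.

Two bonds of this ring break in the step: C3-O6 breaks and S9-C5 breaks. The ring is gone, and the molecule comes apart into two pieces. One is carbon dioxide: C5-O6 rises to a double bond, and C5 now bears two oxygens, each by a double bond. The other is an open chain in which C3-N2 rises to a triple bond and S9 is the end atom, bearing only N2. As drawn, N2 has a formal positive charge and S9 a formal negative charge.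

30 reactions that we have computed ourselves make up a card (the numbers of one class's reactions, counted together) of this reaction's class: each is, as drawn, a loss of carbon dioxide from a 1,3,4-oxathiazol-2-one to a nitrile sulfide; without exception they start from a 1,3,4-oxathiazol-2-one with an aryl, hetaryl, alkyl or substituted alkyl group at position 5. The setting: electronic energy, ωB97M-V/def2-TZVP//B3LYP-D3(BJ)/def2-SVP, the gas phase; a barrier is measured from the minimum at the reactant end of the path. 42.1 kcal/mol is the card's median barrier, and 38.6 kcal/mol to 43.3 kcal/mol holds eight of ten of its barriers. For a member left out, the estimate by the others' median lies 1.7 kcal/mol from its calculated barrier on the mean; it comes within two kcal/mol for 70% of the members. The estimate for this reaction is 42.0 kcal/mol: the median of the members beside it. Computed, this reaction's barrier comes to 42.9 kcal/mol. Against the card's middle eight tenths this barrier lies inside the span. By 0.9 kcal/mol the estimate is too low: a miss smaller than the card's mean error, 1.7 kcal/mol. At the saddle point, C3-O6: between 2.01 Å and 2.05 Å in eight of ten of the card's reactions, 2.04 Å by the card's estimate, 2.04 Å in the calculation; S9-C5: between 2.18 Å and 2.25 Å in eight of ten of the card's reactions, 2.21 Å by the card's estimate, 2.22 Å in the calculation.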